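`COc1c[n:6][c:1]([N:9]=[N+:2]=[N-:8])s1`

A: The azido group sits on C1, and C1 has two ring neighbours, the sulfur and N6.

B: And the methoxy group?

A: It stands on the other ring carbon bonded to the sulfur. That carbon is joined to a ring carbon bearing one hydrogen, and this one is the second neighbour of N6.

B: Then let us see the step with its labels.

A: The azido nitrogens are N9 on C1, N2 in the middle and N8 at the terminal position: `COc1c[n:6][c:1]([N:9]=[N+:2]=[N-:8])s1>>COc1c[n:6]2[c:1](s1)[n:9][n:2][n:8]2`.

B: Which two atoms have to meet?

A: N6 and N8. The atoms N6, C1, N9, N2 and N8 form an open chain, so a new bond between its two ends closes a ring.

B: What does the product look like as drawn?

A: Two five-membered rings fused along a shared bond. One is the old ring with its sulfur and its methoxy group, and the other is a new ring of four nitrogens and one carbon.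

B: How many bonds form, and does anything leave?

A: One bond forms, N6-N8, and the drawing shows nothing breaking. Reactant and product are isomers, and N6 ends up bonded to three atoms, its two ring carbons and N8.

B: What about the formal charges?

A: The reactant as drawn has a plus on N2 and a minus on N8, and the product is drawn with no formal charges at all.

B: Does the sulfur take part in the bond changes?

A: Its two ring bonds stay in place as drawn, and the methoxy group stays on its carbon. So how high is the pass on the way to the fused rings?

B: Each number in a solvent rests on single points at the gas-phase geometries, in electronic energy at B3LYP-D3(BJ)/def2-SVP, and is set against the gas phase; the barrier is counted from the minimum at the reactant end of the path; up to 0.5 kcal/mol counts as about the same.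

A: For this closure the calculation finds a barrier of 23.5 kcal/mol in the gas phase.

B: Acetonitrile lowers the barrier by 0.8 kcal/mol in the conductor-like model and lowers it by 1.4 kcal/mol in SMD.

A: Toluene lowers the barrier by 0.4 kcal/mol in the conductor-like model and lowers it by 1.1 kcal/mol in SMD: the first counts as about the same as in the gas phase.

B: Between the two solvents in the conductor-like model the barrier differs by 0.4 kcal/mol, which counts as about the same.

A: By charge is meant the IAO charge.

B: The labelled atoms are the ring nitrogen N6, the ring carbon C1 and the three azido nitrogens N9, N2 and N8: N6-N8 forms, the bond order goes up at C1-N9, and it goes down at N2-N8 and N6-C1.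

A: Signs aside, the labelled atoms bear 0.35 e less charge at the transition state than at the reactant end of the path.

B: In every 100 steps computed alike whose labelled atoms bear over 0.10 e less charge, signs aside, at the transition state, acetonitrile in the conductor-like model lowers the barrier in 31, raises it in 33 and leaves it about the same in 36: this step belongs to the 31 with the lower barrier; in SMD acetonitrile lowers this step's barrier.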